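`C=C[C:5](=C)[O:8]C[C-:7]=[NH2+:3]`

Student: From the two drawings alone, how high a barrier and what kind of transition state does this rearrangement have?

Tutor: Let me begin with what a forecaster thought who saw only the structures. The forecaster pictured C7, drawn with a negative charge next to a positively charged nitrogen, as a carbon that could both give and take electrons. It reasoned that such a carbon could engage the oxygen and the alkenyl carbon in a single motion.

Here is what the drawings themselves show. The reactant is `C=C[C:5](=C)[O:8]C[C-:7]=[NH2+:3]` and the product is `C=C[C:5](=C)[C:7]1([NH2:3])C[O:8]1`. In the reactant O8 is bonded to C5 and to a methylene group, and that methylene group carries C7. In the product C7 bears the amino group, the dienyl carbon C5 and O8, and it sits with O8 and the methylene carbon in a three-membered ring. So C5-O8 breaks, C7-C5 forms and C7-O8 forms. The three reacting atoms C5, C7 and O8 make up a ring of three atoms at the transition state.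

Now the forecaster's reasoning toward its guesses. The forecaster reasoned that a charge-separated reactant giving a neutral product should release much energy, and it thought that this should keep the climb down. The forecaster argued that building a small ring and reorganising a trigonal carbon would cost something in return. Weighing both, it expected a barrier of middling height and a central transition state. On the lengths, the forecaster reasoned that the lone pair on O8 would reach C7 most easily. It therefore expected C7-O8 to be short at the saddle point and expected C7-C5 to be quite long.

Next comes the geometry. At the saddle point the calculation gives C5-O8 at 1.69 Å and C7-C5 at 1.86 Å and C7-O8 at 2.01 Å at the transition state. To ask how much bonding goes with these distances we need a convention: bond orders are Wiberg bond orders in the IAO basis and charges are IAO charges, at B3LYP-D3(BJ)/def2-SVP on the data set's geometries. The calculation gives a C5-O8 bond order of 0.60 at the transition state, a C7-C5 bond order of 0.55 and a C7-O8 bond order of 0.27. On the two forming bonds: at the transition state, C7-O8 is less advanced than C7-C5. In shares of change, C7-C5 stands at 57% of its change in bond order at the transition state, and C7-O8 stands at 26% of its change in bond order. For the breaking bond, C5-O8 stands at 43% of its change in bond order. Across all three, on average the three forming and breaking bonds stand at 42% of their change in bond order. The bond to nitrogen is worth a look as well, and here the calculation gives a C7-N3 bond order of 1.54.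

Now the energies, and a word on how they are given: the level is B3LYP-D3/TZVP in the gas phase and the energies are given in electronic energy, unless something else is named; a barrier is counted from the reactant as the data set optimised it on its own. The energies are the RGD1 data set's own, at B3LYP-D3/TZVP; the set assigned the saddle point to this reaction with a trained classifier and reports no path followed from it at a DFT level; bond orders and charges are ours, at B3LYP-D3(BJ)/def2-SVP on the data set's geometries. The data set lists this step in the opposite direction: the side told here as the reactant is the one that it lists as the product, and the barrier told here is counted from the data set's own energies of the saddle point and of that side. For the climb the calculation gives a barrier of 53.1 kcal/mol in electronic energy at B3LYP-D3/TZVP in the gas phase (above the reactant as the data set optimised it on its own). Between the two sides it gives a reaction energy of -20.0 kcal/mol in electronic energy at B3LYP-D3/TZVP in the gas phase (between the molecules of the two sides, each as the data set optimised it on its own). For the way back it gives a 73.2 kcal/mol reverse barrier in electronic energy at B3LYP-D3/TZVP in the gas phase (above the product as the data set optimised it on its own).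

That leaves the verdicts, item by item. On the barrier: the blind forecast of 30.0 kcal/mol for the barrier in electronic energy at B3LYP-D3/TZVP in the gas phase (above the reactant as the data set optimised it on its own) came out 23.1 kcal/mol too low. On the carbon-carbon distance: the blind forecast of 2.30 Å for C7-C5 at the transition state came out 0.44 Å too long. On the carbon-oxygen distance: the forecast of 1.95 Å for C7-O8 came out 0.06 Å too short, which counts as a hit. On the position of the saddle point: the blind forecast that the transition state would be central holds: the transition state is central.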